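Start with what sits on the reacting atoms in `FC(F)(F)c1ccc([N:4]=[N+:1]=[N-:7])cc1.CO[C:2]#[C:9]C>>CO[c:2]1[n:4](-c2ccc(C(F)(F)F)cc2)[n:1][n:7][c:9]1C`. The step drawn here, read from left to right, is a 1,3-dipolar cycloaddition of an azide to an alkyne. What hangs on the azide, then? You see a chain of three nitrogens, N4, N1 and N7. N4 at one end carries a benzene ring, and that ring bears a trifluoromethyl group para to N4. N1 in the middle is drawn with a formal positive charge. N7 at the other end is drawn with a formal negative charge and carries no substituent. And what hangs on the alkyne? C2 carries a methoxy group through its oxygen, C9 carries a methyl group, and the triple bond C2-C9 joins the two carbons. Which atoms meet? Read the labels and you find that two bonds form: N4-C2 joins the substituted end of the azide to the methoxy-bearing carbon, and N7-C9 joins the bare end of the azide to the methyl-bearing carbon. N4-N1 and N1-N7, drawn double on the left, are bonds of a ring on the right, and so is C2-C9, drawn triple on the left. What is new in the product? You now have a five-membered triazole ring of three nitrogens and two carbons, and the formal charges drawn on N1 and N7 are gone.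

On geometries from B3LYP-D3(BJ)/def2-SVP throughout: electronic energies in the gas phase, with barriers from the complex of the two partners. The barrier of this step: 20.7 kcal/mol at B3LYP-D3(BJ)/def2-SVP; 22.8 kcal/mol at B3LYP-D3(BJ)/def2-TZVP; the move, +2.1 kcal/mol. Eight of ten of the 34 steps of its class computed alike show a move between +1.6 kcal/mol and +2.3 kcal/mol, with a median of +2.0 kcal/mol: this step lies inside that span. For a next step of this class computed alike, add the class's median to its barrier at B3LYP-D3(BJ)/def2-SVP and allow 0.4 kcal/mol either way for the barrier at B3LYP-D3(BJ)/def2-TZVP: of the steps counted, eight of ten or more bear that out. This step itself: 20.7 kcal/mol at B3LYP-D3(BJ)/def2-SVP against 22.8 kcal/mol at B3LYP-D3(BJ)/def2-TZVP, 2.1 kcal/mol apart; with the median added 22.7 kcal/mol, 0.1 kcal/mol apart: within the allowance. This step is one of the 34 steps counted.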